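`Fc1ccc([N:1]=[N+:8]=[N-:7])cc1.CC(C)[C:2]#[C:3]C`

If I keep the same aryl azide and change only the group on C2 of the alkyne, how high is the barrier for each member, and what else changes along with it?

Let us begin with the drawing and take the isopropyl member as our example: `Fc1ccc([N:1]=[N+:8]=[N-:7])cc1.CC(C)[C:2]#[C:3]C>>CC(C)[c:2]1[n:7][n:8][n:1](-c2ccc(F)cc2)[c:3]1C`. The azide is `[N-:7]=[N+:8]=[N:1]c1ccc(F)cc1`, the same in all four members. Its N1 carries the fluorophenyl ring, N8 is the middle nitrogen and N7 is the terminal one. On the alkyne side, C3 carries a methyl group in every member, and C2 carries the group that varies. Two bonds form, N1-C3 and N7-C2, and the reacting atoms N1, N8, N7, C2 and C3 make a ring of five atoms at the transition state. The varied group sits directly on C2, the atom that bonds to the terminal nitrogen; the aryl ring and the methyl group sit on the two ends of the other new bond, N1-C3.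

Now look at what C2 bears. In the isopropyl alkyne, `C[C:3]#[C:2]C(C)C`, C2 is joined to a carbon with two methyl groups and one hydrogen. In the 2-pyridyl alkyne, `C[C:3]#[C:2]c1ccccn1`, C2 is joined directly to a ring carbon of the pyridine, and that ring carbon is bonded to the ring nitrogen. The other two alkynes each put on C2 a methylene group that carries an ester group. In the acetoxymethyl alkyne, `CC#CCOC(C)=O`, the methylene is bonded to the single-bonded oxygen of the ester; in the (methoxycarbonyl)methyl alkyne, `CC#CCC(=O)OC`, it is bonded to the carbonyl carbon. That gives three kinds of attachment: a branched carbon, a ring carbon, and a methylene with an ester group.

What would one expect from these structures? The forecaster reasoned that the 2-pyridyl ring would lower the empty orbital of the alkyne and improve its overlap with the filled orbital of the azide. It thought that this gain would outweigh the planar size of the ring and give that member the lowest barrier. The forecaster argued that the two ester groups would act through induction across their methylene and make the alkyne a somewhat better partner than a plain alkyl alkyne. It judged that the oxygen on the methylene of the acetoxymethyl group would pull on C2 more strongly than the carbonyl of the (methoxycarbonyl)methyl group, and that the acetoxymethyl barrier would therefore lie slightly below the other. The forecaster expected that the isopropyl member would have the highest barrier, since its branched carbon would stand right beside the forming N7-C2 bond and its donation would raise the orbitals of the alkyne.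

Now the energies. Before any number, a convention: unless something else is named, barriers are counted from the separated molecules and given in electronic energy, in the gas phase, at ωB97M-V/def2-TZVP//B3LYP-D3(BJ)/def2-SVP. On the sequence of the four members' barriers, the blind forecast that the barriers would rise in the order the 2-pyridyl member, the acetoxymethyl member, the (methoxycarbonyl)methyl member and the isopropyl member does not hold: in rising order of the barrier in electronic energy above the separated molecules at ωB97M-V/def2-TZVP//B3LYP-D3(BJ)/def2-SVP in the gas phase: the (methoxycarbonyl)methyl member, 18.8 kcal/mol, and the acetoxymethyl member, 19.0 kcal/mol, about the same; the isopropyl member, 20.2 kcal/mol, and the 2-pyridyl member, 20.7 kcal/mol, about the same. Over the series the calculation gives a range of 1.9 kcal/mol between the lowest and the highest value of the barrier in electronic energy above the separated molecules at ωB97M-V/def2-TZVP//B3LYP-D3(BJ)/def2-SVP in the gas phase in the series.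

Which other quantity moves from member to member? Take the reaction energy. Start with a reaction energy of -70.7 kcal/mol in electronic energy between the separate, relaxed molecules of the two sides at ωB97M-V/def2-TZVP//B3LYP-D3(BJ)/def2-SVP in the gas phase for the isopropyl member. Next comes a reaction energy of -75.2 kcal/mol in electronic energy between the separate, relaxed molecules of the two sides at ωB97M-V/def2-TZVP//B3LYP-D3(BJ)/def2-SVP in the gas phase for the 2-pyridyl member. After that stands a reaction energy of -74.6 kcal/mol in electronic energy between the separate, relaxed molecules of the two sides at ωB97M-V/def2-TZVP//B3LYP-D3(BJ)/def2-SVP in the gas phase for the acetoxymethyl member. Then comes a reaction energy of -73.6 kcal/mol in electronic energy between the separate, relaxed molecules of the two sides at ωB97M-V/def2-TZVP//B3LYP-D3(BJ)/def2-SVP in the gas phase for the (methoxycarbonyl)methyl member. Does the reaction energy go along with the barrier here?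

Among the four members, in two of the three pairs that differ in both, the lower barrier in electronic energy above the separated molecules at ωB97M-V/def2-TZVP//B3LYP-D3(BJ)/def2-SVP in the gas phase goes with the lower reaction energy between the separate, relaxed molecules of the two sides, in the other one with the higher: the two do not go one way together; in one further pair the barrier differs though the reaction energy does not.

Now the lengths at the transition state. In rising order of the length of N7-C2 at the transition state: the isopropyl member, 2.10 Å, and the acetoxymethyl member, 2.12 Å, and the (methoxycarbonyl)methyl member, 2.13 Å, about the same; the 2-pyridyl member, 2.18 Å. Turning to N1-C3, the optimised structures have an N1-C3 distance of 2.31 Å at the transition state of the isopropyl member and an N1-C3 distance of 2.31 Å at the transition state of the 2-pyridyl member. Next the calculation has an N1-C3 distance of 2.28 Å at the transition state of the acetoxymethyl member and an N1-C3 distance of 2.33 Å at the transition state of the (methoxycarbonyl)methyl member.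

One more convention: by bond order is meant the Wiberg bond order in the IAO basis, at B3LYP-D3(BJ)/def2-SVP. How far have the two forming bonds come at the transition state? The transition state is early in all four members. Take the acetoxymethyl member: N1-C3 has covered 19% of the way to its product bond order at the transition state of the acetoxymethyl member, and N7-C2 has covered 24% of the way to its product bond order. N7-C2 and N1-C3 are about equally far along at the transition state of the acetoxymethyl member. The 2-pyridyl member has its own pair: N1-C3 has covered 18% of the way to its product bond order at the transition state of the 2-pyridyl member, and N7-C2 has covered 22% of the way to its product bond order. At the transition state of the 2-pyridyl member, N7-C2 and N1-C3 are about equally far along. In the isopropyl structure, N1-C3 has covered 18% of the way to its product bond order at the transition state of the isopropyl member, and N7-C2 has covered 24% of the way to its product bond order. For the remaining member, N1-C3 has covered 17% of the way to its product bond order at the transition state of the (methoxycarbonyl)methyl member, and N7-C2 has covered 23% of the way to its product bond order.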